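Here is the drawing: `Fc1c[n:1][c:8]([N:4]=[N+:2]=[N-:3])s1>>Fc1c[n:1]2[n:3][n:2][n:4][c:8]2s1`. On the left, the azide group hangs by N4 on C8, and C8 is the ring carbon bonded to both N1 and the sulfur. The chain runs from C8 through N4 and N2 to the end nitrogen, N3. The fluorine stands on the other carbon bonded to the sulfur, and the ring carbon beside it, which carries hydrogen, joins N1. So the ring nitrogen and the azide both sit on C8.

The step drawn here, read from left to right, is an azide-tetrazole ring closure. The new bond is N1-N3. The product on the right is two five-membered rings fused together.

Before planning around this step, I want plain answers. How high is the pass between the open azide and the closed ring? When somebody quotes "the barrier" for this one saddle point, which number do they mean, and how far apart do the versions stand? Where does the step end up relative to its start?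

One convention comes before any figure: unless something else is named, an energy here is an electronic energy at ωB97M-V/def2-TZVP on geometries from B3LYP-D3(BJ)/def2-SVP in the gas phase, and a barrier is counted from the reactant at its lowest located minimum. The calculation puts the step at a 21.6 kcal/mol barrier in electronic energy above the reactant at its lowest located minimum at ωB97M-V/def2-TZVP//B3LYP-D3(BJ)/def2-SVP in the gas phase.

That is the bare figure, and the other kinds of energy come in one at a time. Zero-point energy is the first stop, and there the step stands at a 21.1 kcal/mol barrier in electronic energy with zero-point energy above the reactant at its lowest located minimum at ωB97M-V/def2-TZVP//B3LYP-D3(BJ)/def2-SVP in the gas phase. Going from electronic energy to electronic energy with zero-point energy at B3LYP-D3(BJ)/def2-SVP in the gas phase moves the barrier, counted from the reactant at its lowest located minimum, by 0.5 kcal/mol, which counts as about the same.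

Enthalpy is the next stop, with a 20.5 kcal/mol barrier in enthalpy above the reactant at its lowest located minimum at ωB97M-V/def2-TZVP//B3LYP-D3(BJ)/def2-SVP in the gas phase. Going from electronic energy to enthalpy at B3LYP-D3(BJ)/def2-SVP in the gas phase lowers the barrier, counted from the reactant at its lowest located minimum, by 1.1 kcal/mol.

Free energy comes in several forms, so it takes a few lines. The plain harmonic form gives a 22.1 kcal/mol barrier in free energy (harmonic, 1 atm) above the reactant at its lowest located minimum at ωB97M-V/def2-TZVP//B3LYP-D3(BJ)/def2-SVP in the gas phase. Giving the low modes their own treatment produces a 21.8 kcal/mol barrier in free energy (low modes after Grimme, 1 atm) above the reactant at its lowest located minimum at ωB97M-V/def2-TZVP//B3LYP-D3(BJ)/def2-SVP in the gas phase.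

One choice remains. The standard state is the agreed pressure or concentration of each species to which a free energy is referred. Referred to concentration, the harmonic form gives a 22.1 kcal/mol barrier in free energy (harmonic, 1 M) above the reactant at its lowest located minimum at ωB97M-V/def2-TZVP//B3LYP-D3(BJ)/def2-SVP in the gas phase. The form with the treated low modes gives a 21.8 kcal/mol barrier in free energy (low modes after Grimme, 1 M) above the reactant at its lowest located minimum at ωB97M-V/def2-TZVP//B3LYP-D3(BJ)/def2-SVP in the gas phase.

That leaves the end of the road, the closed ring itself. The step shows a reaction energy of 6.6 kcal/mol in electronic energy between the minima at the two ends of the path at B3LYP-D3(BJ)/def2-SVP in the gas phase. The step also shows a reaction energy of -0.6 kcal/mol in electronic energy between the minima at the two ends of the path at ωB97M-V/def2-TZVP//B3LYP-D3(BJ)/def2-SVP in the gas phase.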